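`C[O:8][C:6]Cl.COC[SiH:9](C)C`

Let us write the one change on the board: the group on Si9 is methoxymethyl in `COC[SiH:9](C)C` and dimethoxymethyl in `COC(OC)[SiH:9](C)C`. The carbon attached to Si9 carries one methoxy group in the methoxymethyl member and two in the dimethoxymethyl member. Each molecule meets the same partner, `CO[C]Cl`, and for the methoxymethyl member we draw the reaction as `C[O:8][C:6]Cl.COC[SiH:9](C)C>>COC[Si:9](C)(C)[C@@H:6](Cl)[O:8]C`. Reading the labels, we see H9 move from Si9 onto C6. Two bonds form, C6-Si9 and C6-H9, and one breaks, Si9-H9. The varied group therefore stands directly on an atom that loses one bond and acquires another.

That leaves us with open questions. How high is each barrier? How far has each bond come at each transition state? What charge sits on Si9, and where does each reaction end?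

We need a convention before we name any energy: unless the sentence names something else, read every energy as electronic energy at ωB97M-V/def2-TZVP on geometries from B3LYP-D3(BJ)/def2-SVP in the gas phase and every barrier as measured from the separated molecules. For the barrier itself, from the dimethoxymethyl member to the methoxymethyl member the barrier in electronic energy above the separated molecules at ωB97M-V/def2-TZVP//B3LYP-D3(BJ)/def2-SVP in the gas phase goes up by 1.2 kcal/mol, from 7.9 kcal/mol to 9.1 kcal/mol.

Now we turn to the two transition states, and we fix our terms for charges and bonds: charges are IAO charges and bond orders are Wiberg bond orders in the IAO basis, at B3LYP-D3(BJ)/def2-SVP. We start at Si9, where the group stands, with its two reacting bonds. Among those two, which has come further in the dimethoxymethyl member? C6-Si9 is further along than Si9-H9 at the transition state of the dimethoxymethyl member.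

Then we bring in C6-H9, the bond that carries the hydrogen onto carbon. At the transition state of the dimethoxymethyl member, C6-H9 is less advanced than C6-Si9. Turning to the methoxymethyl member, at the transition state of the methoxymethyl member, C6-H9 is less advanced than C6-Si9, and at the transition state of the methoxymethyl member, Si9-H9 and C6-H9 are about equally far along.

Next we set the two optimised structures beside each other: the two members are about the same in the C6-Si9 distance, the Si9-H9 distance, the charge on C6 and the charge on H9, all at the transition state. For C6-H9 itself, the dimethoxymethyl member shows a C6-H9 distance of 1.77 Å at the transition state of the dimethoxymethyl member. The methoxymethyl member shows a C6-H9 distance of 1.74 Å at the transition state of the methoxymethyl member.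

What about the atom that bears the group? The charge on Si9 at the transition state of the methoxymethyl member, 1.05 e, is more positive than that at the transition state of the dimethoxymethyl member, 0.99 e.

Where along the path does each saddle point sit? The transition state is central in both members.

And where does the step end? The reaction energy in electronic energy between the separate, relaxed molecules of the two sides at ωB97M-V/def2-TZVP//B3LYP-D3(BJ)/def2-SVP in the gas phase for the dimethoxymethyl member, -63.4 kcal/mol, and that for the methoxymethyl member, -63.6 kcal/mol, are about the same.

We close by going back to the barrier on the geometries' own footing: the barrier in electronic energy above the separated molecules at B3LYP-D3(BJ)/def2-SVP in the gas phase for the methoxymethyl member, 6.5 kcal/mol, is higher than that for the dimethoxymethyl member, 4.9 kcal/mol.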